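`CC(C)[C:5](C)=[C:3]=O.CCC[CH:4]=[O:1]`

A methyl and an isopropyl group sit on C5, a propyl group and a hydrogen on C4: these are the two carbons that meet in `CC(C)[C:5](C)=[C:3]=O.CCC[CH:4]=[O:1]>>CCC[C@H:4]1[C@@:5](C)(C(C)C)[C:3](=O)[O:1]1`. The step drawn here, read from left to right, is a [2+2] cycloaddition of a ketene with a carbonyl compound to a beta-lactone. On the left stand two molecules. The ketene is `C[C:5](=[C:3]=O)C(C)C`, with C5 double-bonded to C3, and C3 also carries a doubly bonded oxygen that has no label. Its partner is butanal, `CCC[CH:4]=[O:1]`, an aldehyde with C4 double-bonded to O1. The ketene brings six carbons and butanal brings four, and all ten appear in the single molecule on the right, `CCC[C@@H:4]1[O:1][C:3](=O)[C@:5]1(C)C(C)C`. This product has a ring of four atoms, namely C3, C4, C5 and O1, and it is a cyclic ester with C3 as its carbonyl carbon. Two bonds are new on this side. C5-C4 forms, joining the outer ketene carbon to the aldehyde carbon. C3-O1 forms, joining the central ketene carbon to the aldehyde oxygen. C5-C3 drops to a single bond, and C4-O1 drops to a single bond. C5 is a quaternary carbon in the product. Both C4 and C5 are stereocentres there, and the drawing gives each one a defined configuration. In this class two molecules become one; for both reaction energies the reactant side's energy is taken off the product side's: a difference between the separate, relaxed molecules of the two sides; a single level serves throughout, B3LYP-D3(BJ)/def2-SVP in the gas phase, for geometries and harmonic frequencies too; each species counts as an ideal gas at 1 atm, 298.15 K. This step's reaction energy: -33.3 kcal/mol in electronic energy, -14.2 kcal/mol in free energy; the correction is +19.1 kcal/mol. Two molecules end as one, so free motion has turned into vibration: the entropy term alone comes to +15.5 kcal/mol; beside the entropy term stands +3.6 kcal/mol of zero-point energy and thermal enthalpy. Across all classes, over 22,021 computed steps in which two molecules become one (none larger than 28 non-hydrogen atoms), around a median of +18.1 kcal/mol, four in five of the corrections lie from +16.1 kcal/mol to +19.7 kcal/mol; for a step whose class is not counted, that gives: electronic reaction energy plus 18.1 kcal/mol, margin 2.0 kcal/mol. That margin comes from the classes counted, most of them cycloadditions, and does not hold for every class: many steps that join two molecules add only about 15 kcal/mol. In this class by itself 383 steps are counted: a median correction of +18.2 kcal/mol, with four in five from +17.1 kcal/mol to +19.0 kcal/mol; this step's own correction lies over that range. The finer rule puts the reaction energy in free energy of a further step of the class at its electronic reaction energy plus 18.2 kcal/mol, margin 1.1 kcal/mol, as far as that range reaches from the median; such a margin covers the correction alone and says nothing of how accurate either reaction energy is. On this step the coarser rule gives -15.2 kcal/mol against -14.2 kcal/mol computed: 1.0 kcal/mol apart, inside the coarser rule's margin of 2.0 kcal/mol. The class's rule on this step: -33.3 kcal/mol plus 18.2 kcal/mol gives -15.1 kcal/mol, 0.9 kcal/mol from the computed -14.2 kcal/mol, inside the class's margin of 1.1 kcal/mol; of the two the class's rule lands nearer; a step beyond the end of the class's range that lies nearer the median can still lie inside the class's margin, which is that range's longer side.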